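`Br[c:8]1o[cH:9][cH:1][cH:5]1.C1COC([CH:7]=[O:2])O1`

What happens to this ring-forming reaction when the ethyl group on the five-membered ring is replaced by a bromo group?

Let us begin with the single change: one group on C8, ethyl in one member and bromo in the other, and everything else identical. Here is the bromo reaction as drawn: `Br[c:8]1o[cH:9][cH:1][cH:5]1.C1COC([CH:7]=[O:2])O1>>Br[C@@:8]12O[C@@H:9]([CH:1]=[CH:5]1)[C@H:7](C1OCCO1)[O:2]2`. The ethyl member starts from `CC[c:8]1o[cH:9][cH:1][cH:5]1` and meets the same partner, `O=CC1OCCO1`.

Now read the labels. The ring oxygen stands between C8 and C9, and C1 and C5 complete the ring. The partner brings the carbonyl carbon C7 and its oxygen O2. Two bonds form: C9-C7 and C8-O2. The varied group therefore sits directly on C8, an atom that gains a bond. C9, the other atom that gains one, lies across the ring oxygen from the group and carries a hydrogen in both members. In the product, C7-O2 drops to a single bond, C9-C1 and C5-C8 drop to single bonds, and C1-C5 rises to a double bond.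

That leaves three questions. How high is the barrier with each group? How far has each new bond come at each transition state? Where does each step end?

Here the level is ωB97M-V/def2-TZVP//B3LYP-D3(BJ)/def2-SVP in the gas phase, energies are told in electronic energy and a barrier is measured from the separated molecules, save where something else is named. The members are compared by their exo transition states, and the endo ones are left out. For this pair, the calculation finds that going from the ethyl member to the bromo member raises the barrier in electronic energy above the separated molecules at ωB97M-V/def2-TZVP//B3LYP-D3(BJ)/def2-SVP in the gas phase by 3.7 kcal/mol, from 16.6 kcal/mol to 20.3 kcal/mol.

Next, take the transition states one member at a time. The bond orders are of Wiberg's kind, in the IAO basis, at B3LYP-D3(BJ)/def2-SVP. The group stands on C8. The next bond to ask about is C8-O2, and then C9-C7, across the ring oxygen. Which of the two has come further with the bromo group in place? At the transition state of the bromo member, C9-C7 is further along than C8-O2. Turning to the ethyl member, C9-C7 is further along than C8-O2 at the transition state of the ethyl member.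

Now set the two structures side by side: the two members are about the same in the C9-C7 distance, the C8-O2 distance, the mean share of their change in bond order that the two forming bonds have made and the synchronicity, all at the transition state. As for the position along the path, the transition state is central in both members.

For the end of the step, the reaction energy in electronic energy between the separate, relaxed molecules of the two sides at ωB97M-V/def2-TZVP//B3LYP-D3(BJ)/def2-SVP in the gas phase for the bromo member, -4.0 kcal/mol, is higher than that for the ethyl member, -5.3 kcal/mol.

A final look at the two barriers, from the geometry calculation: the barrier in electronic energy above the separated molecules at B3LYP-D3(BJ)/def2-SVP in the gas phase for the ethyl member, 14.1 kcal/mol, is lower than that for the bromo member, 18.2 kcal/mol.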